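Let us begin with what the forecaster has in front of it: the drawn structures, the bonds that change and the question asked. It has no computed number at all. We put the same drawing on the board: `Clc1ccc(C[C@H]2Cc3ccccc3[C@@H]2[N:5](CCC[CH2:8][Br:6])Cc2ccccc2)c(Cl)c1>>Clc1ccc(C[C@H]2Cc3ccccc3[C@@H]2[N+:5]2(Cc3ccccc3)CCC[CH2:8]2)c(Cl)c1.[Br-:6]`. Read left to right, the step is a cyclisation in which an amine expels bromide from its own chain.

Let us read the drawing. N5 carries a benzyl group, a carbon of the indane ring system and a four-carbon chain whose far end, C8, bears Br6. The product has a five-membered ring around a positively charged nitrogen, and bromide stands as a separate anion. N5-C8 forms and C8-Br6 breaks.

The forecaster reasoned that charge separates in this step. It thought the gas phase would offer nothing to stabilise that separation. It expected easy closure of a five-membered ring and an open primary carbon at C8. It thought the benzyl, indane and dichlorobenzyl groups could stabilise the growing positive charge. Against that, it expected a cost from making N5 quaternary, since that nitrogen carries a secondary indanyl carbon and a benzyl group. The forecaster judged the balance and committed to one figure for the barrier. The forecaster pictured a late transition state in the gas phase, with a strongly stretched carbon-bromine bond of marked ionic character and a fairly short forming bond from N5 to C8.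

Now we turn to the calculation. The source of the structures and energies is a neural network potential named OrbMol v2. For everything that comes next, the measure is gas-phase electronic energy, from the reactant-side minimum.

How high is the climb? The computation yields a barrier of 26.9 kcal/mol. The blind forecast of 23.0 kcal/mol for the barrier ended up 3.9 kcal/mol too low. Next comes a reaction energy of 4.6 kcal/mol from the first minimum to the last, the products lying together as an ion pair. The path started from one initial conformer.

Now we look at the two bonds themselves. For these, GFN2-xTB provided the Wiberg bond orders. The saddle point has a bond order of 0.58 for C8-Br6 at the transition state and a bond order of 0.30 for N5-C8. By these bond orders, the transition state lies earlier than the forecaster pictured.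

What about the distances? We take the carbon-bromine bond here. The reactant has C8-Br6 measuring 1.95 Å at the start of the path, and the saddle point has a C8-Br6 separation of 2.47 Å at the saddle. The forecast of 2.55 Å for C8-Br6 came out 0.08 Å too long.

That leaves the new bond to nitrogen. The product has N5-C8 measuring 1.52 Å at the end of the path, and the optimised saddle point shows N5-C8 of length 2.06 Å at the transition state. The forecast of 2.05 Å for N5-C8 came out 0.01 Å too short. The potential aims to copy ωB97M-V with def2-TZVPD. The reaction energy is uphill only because nothing solvates the ions in the gas phase: in a polar solvent such a ring closure runs downhill, to the ammonium salt.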